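`C1C[N+:4]([O-:9])=[CH:3]C1.Fc1ccc([C:5](c2ccccc2)=[S:8])cc1`

Start with the ring of five atoms in which the bonds change: C3, N4, O9, C5 and S8, in the reaction `C1C[N+:4]([O-:9])=[CH:3]C1.Fc1ccc([C:5](c2ccccc2)=[S:8])cc1>>Fc1ccc([C@@:5]2(c3ccccc3)[O:9][N:4]3CCC[C@H:3]3[S:8]2)cc1`. Here partner A is `[O-:9][N+:4]1=[CH:3]CCC1`, which bears C3, N4 and O9, and partner B is `Fc1ccc([C:5](=[S:8])c2ccccc2)cc1`, which bears C5 and S8. As drawn, from left to right, this step is a 1,3-dipolar cycloaddition of a nitrone to a thiocarbonyl group. The other way round in which these two partners could join is not computed here, so this calculation says nothing on which way round is preferred.

Look at what each molecule brings to the flask. Partner A is a five-membered ring. Inside it, C3 and N4 share a double bond, N4 bears a formal plus charge, and O9 sits on N4 with a formal minus charge. C3 carries one hydrogen and a methylene of the ring. In partner B, C5 and S8 share a double bond, and C5 carries a phenyl ring and a para-fluorophenyl ring.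

Two bonds form, C3-S8 and O9-C5. C3-N4 drops to a single bond, and S8-C5 drops to a single bond. The product has a new five-membered ring of C3, S8, C5, O9 and N4, fused to the old ring at C3-N4, and C5 keeps both of its rings.

That leaves plain questions. Do the two new bonds grow at the same pace? Which of them has come further at the saddle point? Which partner gives electrons to the other? What does it cost to bend each partner into shape, and how high is the step?

The saddle point in the calculation is endo, with a single imaginary frequency of 222i cm-1. Its forming bonds stand at C3-S8 at 2.23 Å and O9-C5 at 2.11 Å at the transition state. The path finishes with C3-S8 at 1.85 Å at the product end of the path and O9-C5 at 1.41 Å.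

Bond orders measure how far each bond has come, and by bond order is meant the Wiberg bond order in the IAO basis, by charge the IAO charge. C3-S8 has covered 53% of the way to its product bond order at the transition state, and O9-C5 has covered 36% of the way to its product bond order. At the transition state, O9-C5 is less advanced than C3-S8. The transition state is central, with a synchronicity of 0.81 at the transition state. The bonds already present in the ring stand at C3-N4 with a bond order of 1.29 at the transition state, S8-C5 with a bond order of 1.33 and O9-N4 with a bond order of 1.21.

Now the electrons. In the drawing, O9 starts the path with a formal minus charge. The computed charges there are -0.53 e on O9 at the reactant end of the path and -0.42 e on O9 at the transition state. Across the two molecules, partner A has given up 0.08 e of charge at the transition state, and partner B has taken up 0.08 e of charge at the transition state.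

Energy comes next, and barriers are counted from the separated molecules; unless something else is named they are given in electronic energy, in the gas phase, at B3LYP-D3(BJ)/def2-SVP. On the orbital side, the gap from the HOMO of partner B to the LUMO of partner A, 5.5 eV, is larger than the gap from the HOMO of partner A to the LUMO of partner B, 3.1 eV. What does the bending cost? The electronic distortion energy of partner A at B3LYP-D3(BJ)/def2-SVP in the gas phase, 13.7 kcal/mol, is larger than that of partner B, 7.0 kcal/mol. How high is the step once the attraction between the partners comes in? The 13.7 kcal/mol of electronic energy to distort partner A, the 7.0 kcal/mol of electronic energy to distort partner B and the electronic interaction energy of -25.7 kcal/mol between them add up to the barrier of -5.0 kcal/mol in electronic energy above the separated molecules at B3LYP-D3(BJ)/def2-SVP in the gas phase. The climb that the bound pair faces comes out as an 8.3 kcal/mol barrier in electronic energy above the complex of the two partners at B3LYP-D3(BJ)/def2-SVP in the gas phase. Counted from the complex of the two partners the barrier in electronic energy at B3LYP-D3(BJ)/def2-SVP in the gas phase is 13.3 kcal/mol higher than counted from the separated molecules. One caution: in a basis of this size each partner borrows the other's basis functions once the two are close, which lowers the complex and the transition state by a few kcal/mol against the separated molecules (basis-set superposition). Counted from the separated molecules this barrier is negative: the two first bind to the complex, and the saddle point still lies below where they started. Where does the step end? The path closes with a -19.6 kcal/mol reaction energy in electronic energy between the separate, relaxed molecules of the two sides at B3LYP-D3(BJ)/def2-SVP in the gas phase.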